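Start with what is drawn. One reactant is `C[NH:8][C:2]#N`: N8 carries a methyl group and a hydrogen and is bonded to C2, the carbon of the cyano group. The other is `C/[CH:1]=[CH:4]\O`: a carbon-carbon double bond with a methyl group on C1 and a hydroxyl group on C4. In both channels the cyano group and the methylamino group go to neighbouring carbons of what was the double bond, and the four reacting atoms make a ring of four atoms at the saddle point.

The fork lies in which carbon takes which group. In channel 1, C2-C1 forms, N8-C4 forms and N8-C2 breaks, giving `C[NH:8][CH:4](O)[CH:1](C)[C:2]#N`, where the nitrogen and the hydroxyl group share C4. In channel 2, C2-C4 forms, N8-C1 forms and N8-C2 breaks, giving `C[NH:8][C@@H:1](C)[C@@H:4](O)[C:2]#N`, where the cyano group and the hydroxyl group share C4. In either product C4-C1 drops to a single bond.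

What would one expect from the structures alone? The forecaster reasoned that the hydroxyl oxygen pushes electrons into the double bond, so that C1 should be the electron-rich carbon. It reasoned that C4 could carry positive charge with help from the oxygen lone pair. In the other reactant, the forecaster pictured N8 as the electron-rich atom and C2 as the electrophilic one. To the forecaster, channel 1 would pair these atoms in the sense that the substituents like. Channel 2 would set electron-rich nitrogen against electron-rich C1, and positive charge on C1 would have only the methyl group for support. The forecaster expected that channel 1 would have the lower barrier, and it expected a wide gap.

Now the saddle points themselves. A word on terms: by bond order is meant the Wiberg bond order in the IAO basis, by charge the IAO charge, at B3LYP-D3(BJ)/def2-SVP on the data set's geometries. For channel 1 the calculation gives a charge of -0.32 e on N8 at the transition state of channel 1, a charge of 0.18 e on C4 and a charge of -0.19 e on C1. For channel 2 the calculation gives a charge of -0.30 e on N8 at the transition state of channel 2, a charge of 0.02 e on C1 and a charge of 0.02 e on C4.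

How far have the bonds come? On the two new bonds of channel 1: at the transition state of channel 1, N8-C4 is less advanced than C2-C1. On the new carbon-carbon bond and the breaking bond there: C2-C1 is further along than N8-C2 at the transition state of channel 1. Channel 2 gets the same two questions: at the transition state of channel 2, N8-C1 is less advanced than C2-C4, and at the transition state of channel 2, C2-C4 is further along than N8-C2. On the position of the saddle points, the transition state is central in both channels. By the calculation, the two channels are about the same in the mean share of their change in bond order that the three forming and breaking bonds have made, the charge on C2 and the synchronicity, all at the transition state.

Next the energies, and their convention comes with them: the level is B3LYP-D3/TZVP in the gas phase and the energies are given in electronic energy, unless something else is named; a barrier is counted from the separate reactants, each as the data set optimised it on its own. The energies are the RGD1 data set's own, at B3LYP-D3/TZVP; the set assigned each saddle point to its reaction with a trained classifier and reports no path followed from any of them at a DFT level; bond orders and charges are ours, at B3LYP-D3(BJ)/def2-SVP on the data set's geometries.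

On the products, the calculation finds that the reaction energy in electronic energy at B3LYP-D3/TZVP in the gas phase (between the molecules of the two sides, each as the data set optimised it on its own) on channel 1, -24.6 kcal/mol, is lower than that on channel 2, -16.6 kcal/mol.

On the barriers: the blind forecast that channel 1 would have the lower barrier holds: the barrier in electronic energy at B3LYP-D3/TZVP in the gas phase (above the separate reactants, each as the data set optimised it on its own) on channel 1, 47.2 kcal/mol, is lower than that on channel 2, 49.0 kcal/mol. By the calculation, the barrier in electronic energy at B3LYP-D3/TZVP in the gas phase (above the separate reactants, each as the data set optimised it on its own) of channel 2 lies 1.8 kcal/mol above that of channel 1. The verdict of the calculation is that channel 1 is favoured over channel 2, of the channels that the data set holds from this reactant. On the size of the gap: the blind forecast of 10.0 kcal/mol for the gap by which channel 1 would lie below the other, both barriers taken in electronic energy at B3LYP-D3/TZVP in the gas phase (above the separate reactants, each as the data set optimised it on its own), came out 8.2 kcal/mol too large.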